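Let us start with what the drawing gives us. The first partner, `O=C1CC[N+:8](=[CH2:4])[N-:9]1`, is a five-membered ring that holds two nitrogens side by side and a carbonyl group. N8 carries the positive charge and a methylene group, C4, joined to it by a double bond. N9 carries the negative charge, and its other ring neighbour is the carbonyl carbon. The second partner, `C[C:6]#[C:3]C(F)(F)F`, has a triple bond between C3, which bears the trifluoromethyl group, and C6, which bears a methyl group. So the two ends of the triple bond differ in their groups, and so do the two ends that meet them: C4 is a methylene carbon with two hydrogens, and N9 stands next to the carbonyl group.

Here is the whole step as drawn: `O=C1CC[N+:8](=[CH2:4])[N-:9]1.C[C:6]#[C:3]C(F)(F)F>>C[C:6]1=[C:3](C(F)(F)F)[CH2:4][N:8]2CCC(=O)[N:9]21`. As drawn, from left to right, this step is a 1,3-dipolar cycloaddition of an azomethine imine to an alkyne. Two bonds form, C4-C3 and N9-C6. C4-N8 drops to a single bond. The triple bond C3-C6 is drawn as a double bond on the product side, with the methyl group still on C6 and the trifluoromethyl group still on C3. The product as drawn holds two five-membered rings that share the nitrogen-nitrogen bond, and the carbonyl group stays in the old ring. It carries no formal charge on N8 or N9.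

What stays open is what happens between these two drawings, and we take it in turn along the path. For our numbers, unless something else is named, an energy here is an electronic energy at B3LYP-D3(BJ)/def2-SVP in the gas phase and a barrier is counted from the complex of the two partners. Likewise, the bond orders are of Wiberg's kind, in the IAO basis.

We put the chalk on C4-C3 and N9-C6: at 1% of the stretch of the path in which the bonds change, the electronic energy at B3LYP-D3(BJ)/def2-SVP in the gas phase is 6.9 kcal/mol above the complex of the two partners, with C4-C3 at 2.69 Å (bond order 0.06), N9-C6 at 2.67 Å (0.05). The path has a single stage. Where does the transition state lie? 37% of the stretch of the path in which the bonds change lies before the transition state. How far have the two forming bonds come at that point? At the transition state the two forming bonds stand, on average, at 27% of their change in bond order; under 40% counts as early and over 60% as late, so it is early; the per cent of the stretch measures something else, the place on the way. How high is the climb to it? The calculation arrives at a 12.5 kcal/mol barrier in electronic energy above the complex of the two partners at B3LYP-D3(BJ)/def2-SVP in the gas phase. Beside it stands a 14.4 kcal/mol barrier in electronic energy above the complex of the two partners at ωB97M-V/def2-TZVP//B3LYP-D3(BJ)/def2-SVP in the gas phase.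

We return to C4-C3 and N9-C6: at 97% of the stretch of the path in which the bonds change, the electronic energy at B3LYP-D3(BJ)/def2-SVP in the gas phase is 32.1 kcal/mol below the complex of the two partners, with C4-C3 at 1.54 Å (bond order 0.97), N9-C6 at 1.52 Å (0.99). From the point at 97% of that stretch the energy has 20.9 kcal/mol yet to fall to the minimum at the product end of the path. For the whole step we have a reaction energy that comes to -53.0 kcal/mol in electronic energy between the minima at the two ends of the path at B3LYP-D3(BJ)/def2-SVP in the gas phase.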